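What exactly comes apart, and what is made, when this fluorinated cyclobutanone splits in two?

Look at the ring in the drawing, where a fluorine and a carbonyl oxygen sit on neighbouring carbons: `O=[C:5]1[CH2:3][CH2:9][C@@H:7]1F>>O=[C:5]=[CH2:3].F[CH:7]=[CH2:9]`. As drawn, from left to right, this step is a [2+2] cycloreversion of a cyclobutanone to a ketene and an alkene.

The reactant `O=[C:5]1[CH2:3][CH2:9][C@@H:7]1F` is a four-membered ring of the carbons C5, C3, C9 and C7. C5 is the carbonyl carbon, C3 and C9 are methylene groups, and C7 is a stereocentre carrying the fluorine and one hydrogen. Two ring bonds break: C3-C9 and C7-C5. Neither product holds a bond between atoms that were unbonded in the reactant. The first product, `O=[C:5]=[CH2:3]`, is the ketene: C3-C5 rises to a double bond, and C5 is doubly bonded to both C3 and the oxygen. The second, `F[CH:7]=[CH2:9]`, is fluoroethene: C9-C7 rises to a double bond, with the fluorine on C7 and C9 as a methylene end.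

All energies are electronic energies in the gas phase; both levels are run on one set of geometries, from B3LYP-D3(BJ)/def2-SVP; each reaction energy is taken between the separate, relaxed molecules of the two sides. From B3LYP-D3(BJ)/def2-SVP to B3LYP-D3(BJ)/def2-TZVP this step's reaction energy goes from 23.5 kcal/mol to 17.4 kcal/mol, a shift of -6.1 kcal/mol. Among the 53 steps counted for this class, the same change of level shifts the reaction energy by -6.6 kcal/mol in the median, by -7.3 kcal/mol to -6.1 kcal/mol in eight of ten; this step is among those counted and lies at the upper end of that span. On a further step of the class, the class's rule gives that step's reaction energy at B3LYP-D3(BJ)/def2-TZVP as the one at B3LYP-D3(BJ)/def2-SVP less 6.6 kcal/mol, with a margin of 0.7 kcal/mol, that span's farthest reach from its median; it is the shift's spread that the margin measures: how near either level comes to the true value is another matter. For this step the rule yields 23.5 kcal/mol less 6.6 kcal/mol, that is 16.9 kcal/mol; the value computed at B3LYP-D3(BJ)/def2-TZVP is 17.4 kcal/mol, a gap of 0.5 kcal/mol, inside the margin.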